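The bonds to be made and broken can be read from the drawing `c1(ccccn1)C(N(C[CH:6]=[CH2:8])c1[c:4]c(C#N)c(cc1)Br)=O>>O=C(c1ccccn1)N1C[CH:6][CH2:8][c:4]2c(C#N)c(Br)ccc12`: C8-C4 forms and no bond breaks. C8-C6, a double bond in the reactant, turns into a single bond in the product.

The step is an attack of an aryl radical on an allyl group that makes a six-membered ring.

What sits on the reacting atoms? C4 is the radical carbon of the benzene ring, and it stands between the carbon bearing the cyano group and the carbon bearing the amide nitrogen. The bromine sits on the ring carbon next to the cyano carbon. C8 is the terminal methylene of the allyl group. C6 is the inner carbon of that group, joined through one methylene to the amide nitrogen. That nitrogen also carries a carbonyl group linked to a pyridine ring. In the product the unpaired electron stands on C6. The new ring there has six members.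

The drawn double bond has a C8-C6 distance of 1.32 Å in the path's first minimum. How far apart do C8 and C4 stand at the transition state, and what has become of C8-C6 there? The calculation yields C8-C4 at 2.38 Å at the saddle and C8-C6 measuring 1.34 Å in the transition structure. For comparison, the closed ring has C8-C4 measuring 1.51 Å at the end of the path and C8-C6 measuring 1.49 Å at the end of the path.

Now the energies: the scale is gas-phase electronic energy, from the path's first minimum. Both geometries and energies rest on a neural network potential named OrbMol v2.

How high is the climb to this transition state? The step needs a 2.1 kcal/mol barrier. A single starting conformer lies behind the barrier.

And where does the step finish? It comes with a -42.5 kcal/mol reaction energy from one end of the path to the other. The potential imitates ωB97M-V with def2-TZVPD.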